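Which bonds have to be made and broken in `C[C:5]#[N+:7][N-:4][C:3](c1cc(F)cc(F)c1)=[O:9]>>C[c:5]1[n:7][n:4][c:3](-c2cc(F)cc(F)c2)[o:9]1`, and what barrier does that step carry?

As drawn, from left to right, this step is a ring closure of an N-acyl nitrile imine to a 1,3,4-oxadiazole.

One bond has to be made, C5-O9, and none has to be broken outright; the other three changes are changes of bond order. Take the reactant `C[C:5]#[N+:7][N-:4][C:3](c1cc(F)cc(F)c1)=[O:9]` along its chain. A methyl group is bonded to C5. C5 is joined by a triple bond to N7, which carries a formal positive charge. N7 is bonded to N4, which carries a formal negative charge, and the two charges cancel, leaving the molecule neutral overall. N4 is bonded to C3, the carbon of a carbonyl group, and O9 is the oxygen of that carbonyl. C3 also bears a phenyl ring with a fluorine atom at each of its two meta positions. The chain therefore runs C5, N7, N4, C3, O9, and its two ends, C5 and O9, are the atoms of the new bond.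

Now the three changes of order, as the structures are drawn. C5-N7 goes from a triple bond to a double bond. C3-O9 drops to a single bond. N4-C3 rises to a double bond.

In the product `C[c:5]1[n:7][n:4][c:3](-c2cc(F)cc(F)c2)[o:9]1` the new C5-O9 bond closes a five-membered ring. C5 now bears the methyl group and the ring oxygen O9, C3 bears the fluorinated phenyl ring and O9, and both formal charges are gone.

The geometries come from B3LYP-D3(BJ)/def2-SVP; the barriers, electronic energies in the gas phase, count from the reactant at its lowest located minimum. Between B3LYP-D3(BJ)/def2-SVP and ωB97M-V/def2-TZVP this step's barrier moves by -2.0 kcal/mol: from 7.2 kcal/mol to 5.2 kcal/mol. Of its class 97 steps are computed alike: for them that move has a median of -1.6 kcal/mol, and eight of ten lie between -2.3 kcal/mol and -1.4 kcal/mol: this step lies inside that span. Add the class's median to a barrier at B3LYP-D3(BJ)/def2-SVP: in eight of ten or more of these steps the sum lay within 0.7 kcal/mol of the barrier at ωB97M-V/def2-TZVP; on a next step of the class allow for as much. On this step itself 7.2 kcal/mol with the median added gives 5.6 kcal/mol, 0.4 kcal/mol from the 5.2 kcal/mol at ωB97M-V/def2-TZVP: within that allowance; without the median added the miss is 2.0 kcal/mol; this step is one of the 97 steps counted.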